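Start with the drawing, the way a synthetic chemist reads any scheme: `O(c1ccc(C(C)C)cc1)c1ccc2c(ccc(/[CH:1]=[CH:7]/C(=O)NO)n2)c1.[CH:4]1=[CH:2]C[CH:9]=[CH:3]1>>O=C([C@H:7]1[C@@H:2]2C[C@@H:9]([CH:3]=[CH:4]2)[C@@H:1]1c1ccc2c(ccc(c2)Oc2ccc(C(C)C)cc2)n1)NO`

On the left stands the substrate. Its alkene, C1-C7, sits between two groups. C1 is attached to a quinoline at the ring carbon next to the nitrogen, and C7 carries a hydroxamic acid through its carbonyl carbon. Far from that alkene, an oxygen links a para-isopropylphenyl ring to the benzene ring of the quinoline. The other molecule is cyclopentadiene, with double bonds C9-C3 and C4-C2 and a ring methylene joining C9 and C2.

On the right, C1-C9 and C7-C2 are new bonds. C1-C7 drops to a single bond, as do C9-C3 and C4-C2, and C3-C4 becomes double. The methylene of the diene stays between C9 and C2 in the product, where it forms the bridge of a bicyclic skeleton.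

The drawing shows a Diels-Alder reaction.

Before any number comes the forecast. The forecaster was given the drawings, the changing bonds, the method and what was asked, and no number. The forecaster reasoned that the quinoline ring and the carbonyl would both act as acceptors and would make the alkene a fair partner for the diene. It thought that substitution at each end of the alkene would cost some energy. It reasoned that the loss of aryl conjugation at the saddle point would cost some more. It expected a low distortion cost from a diene locked in its reactive shape. It also expected attraction between the diene and the large flat ring system to bring the barrier down. The forecaster weighed these costs and gains to reach a single figure for the barrier.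

For the two new bonds, the forecaster judged that the opposing acceptors would largely cancel each other's pull on the alkene. It reasoned that the carbonyl would be the more direct acceptor and would make C1 slightly more electrophilic. It thought that the quinoline ring would pull the other way. On balance it expected C1-C9 to be the shorter forming bond at the transition state, with C7-C2 the longer one.

Now the numbers. The origin of both energies and geometries is OrbMol v2, which is a neural network potential. The potential aims to copy ωB97M-V with def2-TZVPD. A small network taught on related steps at the potential's target DFT level corrected geometries and energies alike. For reading them, barriers count from the isolated molecules, in gas-phase electronic energy.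

For this step the calculation shows a barrier that comes to 11.1 kcal/mol. The blind guess of 13.0 kcal/mol for the barrier ended up 1.9 kcal/mol too high. The step as a whole comes with a reaction energy of -27.9 kcal/mol between the separate, relaxed molecules of both sides. The barrier belongs to a single initial conformer.

Next, the bonds themselves. Wiberg bond orders and charges were computed with GFN2-xTB. The alkene bond comes in with a C1-C7 bond order of 1.41 at the saddle point. The diene ring shows a C9-C3 bond order of 1.45, a C4-C2 bond order of 1.46 and a C3-C4 bond order of 1.41.

For comparison, the product has C1-C9 measuring 1.57 Å at the path's end and C7-C2 at 1.57 Å at the path's end.

Turning to the saddle point, the optimised structure has a C1-C9 bond order of 0.33 in the transition state with C1-C9 measuring 2.17 Å at the saddle point. The forecast of 2.21 Å for C1-C9 was 0.04 Å too long. The other new bond shows a C7-C2 bond order of 0.31 with C7-C2 measuring 2.22 Å at the saddle. The forecast of 2.31 Å for C7-C2 ended up 0.09 Å too long. The carbonyl group on the alkene lies under the diene (endo), and the other approach is not told here.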